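Let us put the step on the board and read it slowly: `C1CC1[C:8]#[CH:2].C[B:9](C)[Cl:5]>>C[B:9](C)/[CH:2]=[C:8](/C1CC1)[Cl:5]`. On the alkyne, the terminal carbon C2 carries a single hydrogen, and its neighbour C8 carries the cyclopropyl ring. On the other partner, B9 carries two methyl groups and Cl5. Now the right-hand side. B9 sits on C2 with both methyl groups still attached, and Cl5 sits on C8 beside the ring. So C2-B9 is a new bond, C8-Cl5 is a new bond, and B9-Cl5 is lost. C2-C8 is drawn triple on the left and double on the right, and in the drawn product B9 and Cl5 stand on the same side of that double bond.

The step drawn here, read from left to right, is a haloboration of an alkyne, boron and the halogen adding to one side over four centres.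

We want one thing from this saddle point: its barrier. But what do we mean by "the barrier"? How high is it? From which point do we start counting? How far does the number move when we change the method on the same geometries, and how far when we surround the molecules with a continuum?

We need a convention before any energy goes on the board: unless something else is named, barriers are counted from the separated molecules and given in electronic energy, in the gas phase, at ωB97M-V/def2-TZVP//B3LYP-D3(BJ)/def2-SVP. The climb from the two free molecules comes out as a barrier of 11.9 kcal/mol above the separated molecules, in electronic energy at ωB97M-V/def2-TZVP//B3LYP-D3(BJ)/def2-SVP in the gas phase.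

The reactant end of the path is a minimum of its own, the complex of the two partners, and that gives us another place to start. Starting there, the calculation arrives at a barrier of 16.3 kcal/mol above the complex of the two partners, in electronic energy at ωB97M-V/def2-TZVP//B3LYP-D3(BJ)/def2-SVP in the gas phase. How far apart do these two starting points lie at the level of the geometries? Counted from the complex of the two partners the barrier in electronic energy at B3LYP-D3(BJ)/def2-SVP in the gas phase is 5.7 kcal/mol higher than counted from the separated molecules. One caution: in a basis of this size each partner borrows the other's basis functions once the two are close, which lowers the complex and the transition state by a few kcal/mol against the separated molecules (basis-set superposition).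

Now we leave the geometries alone and change only the method that evaluates the energy. On the geometries optimised at B3LYP-D3(BJ)/def2-SVP, the saddle point's and those of the minima on both sides, the barrier in electronic energy above the separated molecules in the gas phase comes to 8.2 kcal/mol at B3LYP-D3(BJ)/def2-SVP, 5.6 kcal/mol at PBE0-D3(BJ)/def2-SVP, 12.8 kcal/mol at ωB97X-D/6-311+G(d,p), 11.0 kcal/mol at ωB97X-D/def2-SVP and 11.9 kcal/mol at ωB97M-V/def2-TZVP. Each of these can be read against the level that produced the geometries. Take them one by one: from B3LYP-D3(BJ)/def2-SVP to PBE0-D3(BJ)/def2-SVP//B3LYP-D3(BJ)/def2-SVP the barrier, counted from the separated molecules, falls by 2.6 kcal/mol; both barriers are in electronic energy in the gas phase. Next, from B3LYP-D3(BJ)/def2-SVP to ωB97X-D/def2-SVP//B3LYP-D3(BJ)/def2-SVP the barrier, counted from the separated molecules, rises by 2.8 kcal/mol; both barriers are in electronic energy in the gas phase. Then, from B3LYP-D3(BJ)/def2-SVP to ωB97X-D/6-311+G(d,p)//B3LYP-D3(BJ)/def2-SVP the barrier, counted from the separated molecules, rises by 4.6 kcal/mol; both barriers are in electronic energy in the gas phase.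

The last thing we vary is what surrounds the molecules. The barrier, counted from the separated molecules, falls by 3.0 kcal/mol on the way from the gas phase into a conductor-like polarizable continuum model of acetonitrile, at B3LYP-D3(BJ)/def2-SVP, in electronic energy, and the barrier, counted from the separated molecules, falls by 3.0 kcal/mol on the way from the gas phase into the SMD (solvation model based on density) continuum model of acetonitrile, at B3LYP-D3(BJ)/def2-SVP, in electronic energy. The barrier, counted from the separated molecules, falls by 1.5 kcal/mol on the way from the gas phase into a conductor-like polarizable continuum model of toluene, at B3LYP-D3(BJ)/def2-SVP, in electronic energy, and the barrier, counted from the separated molecules, falls by 1.5 kcal/mol on the way from the gas phase into the SMD (solvation model based on density) continuum model of toluene, at B3LYP-D3(BJ)/def2-SVP, in electronic energy.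

Where does the step lead? The path ends with a reaction energy that comes to -9.9 kcal/mol between the minima at the two ends of the path, in electronic energy at B3LYP-D3(BJ)/def2-SVP in the gas phase. The calculation also has a reaction energy that comes to -7.7 kcal/mol between the minima at the two ends of the path, in electronic energy at ωB97M-V/def2-TZVP//B3LYP-D3(BJ)/def2-SVP in the gas phase.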